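Seeing only the structures, the forecaster thought this pairing should be sluggish. The step is `CC[N:9]=[N+:3]=[N-:8].C[C:1]#[C:4]c1ccco1>>CC[n:9]1[n:3][n:8][c:1](C)[c:4]1-c1ccco1`. The step drawn here, read from left to right, is a 1,3-dipolar cycloaddition of an azide to an alkyne. In this case, partner A is `CC[N:9]=[N+:3]=[N-:8]`, which bears N3, N8 and N9, and partner B is `C[C:1]#[C:4]c1ccco1`, which bears C1 and C4.

The drawn structures fix the connections. In partner A, N9 carries the ethyl group, N3 is the middle nitrogen and N8 is the terminal one. In partner B, C1 carries the methyl group, C4 carries the furan ring, and the two carbons are joined by a triple bond. Two bonds form, N9-C4 and N8-C1, and each joins a nitrogen to a carbon. N3 gains no new partner and ends up in the product between N9 and N8. The product ring has five atoms, N9, N3, N8, C1 and C4, with the ethyl group on N9, the furan ring on C4 and the methyl group on C1.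

From there the forecaster reasoned that the alkyne was electronically unactivated. It thought the methyl group was a weak donor and the furan ring a mild pi donor. Neither alkyne carbon would be strongly polarised toward the azide. The alkyl azide would bring no activating substituent of its own. The barrier should therefore be that of a thermal, unactivated reaction of this pair.

For the two new bonds, the forecaster reasoned that conjugation with the furan ring would make C4 the more nucleophilic alkyne carbon, which is probably mistaken, as donation from the ring favours the far carbon, C1. It mistook N9 for the more electrophilic end of the azide, which is in fact the terminal N8. On the forecaster's premises, both forming bonds should then be long at the transition state, with N9-C4 marginally the shorter of them. The forecaster reasoned that a strongly exothermic closure of the ring should place the transition state early on the path. The forming bonds should there stay long beside the finished ring bonds.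

The calculation takes up these questions one at a time. The path has a single stage. Take N9-C4: the optimised structure has an N9-C4 distance of 2.26 Å at the transition state, set against an N9-C4 distance of 1.37 Å at the product end of the path. The blind forecast of 2.18 Å for N9-C4 at the transition state came out 0.08 Å too short, which counts as a hit. The other new bond comes with an N8-C1 distance of 2.12 Å, set against an N8-C1 distance of 1.36 Å at the product end of the path. The blind forecast of 2.25 Å for N8-C1 at the transition state came out 0.13 Å too long, which counts as a hit. Side by side at the saddle point, N9-C4 at the transition state, 2.26 Å, is longer than N8-C1, 2.12 Å. The forecast that N9-C4 would be the shorter of the two does not hold.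

Bond orders come next. The bond orders are of Wiberg's kind, in the IAO basis and the charges are IAO charges, at B3LYP-D3(BJ)/def2-SVP. The two forming bonds stand at a bond order of 0.24 for N9-C4 at the transition state and a bond order of 0.31 for N8-C1. Along the azide chain and the alkyne link the calculation has a bond order of 1.49 for N9-N3, a bond order of 2.08 for N3-N8 and a bond order of 2.38 for C4-C1.

How far have the new bonds come? N9-C4 has covered 20% of the way to its product bond order, and N8-C1 has covered 23% of the way to its product bond order. The two forming bonds have made 21% of their change in bond order on average, and the step has a synchronicity of 0.93 at the transition state. N8-C1 and N9-C4 are about equally far along at the transition state. The blind forecast that the transition state would be early holds: the saddle point is early.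

The frontier orbitals of the separate partners are the next thing to read. Partner A has the HOMO of partner A at -7.0 eV at B3LYP-D3(BJ)/def2-SVP and the LUMO of partner A at -0.7 eV at B3LYP-D3(BJ)/def2-SVP. Partner B has the HOMO of partner B at -5.9 eV at B3LYP-D3(BJ)/def2-SVP and the LUMO of partner B at -0.6 eV at B3LYP-D3(BJ)/def2-SVP. Across the pair, the gap from the HOMO of partner A to the LUMO of partner B at B3LYP-D3(BJ)/def2-SVP, 6.4 eV, is larger than the gap from the HOMO of partner B to the LUMO of partner A at B3LYP-D3(BJ)/def2-SVP, 5.1 eV.

Energies enter at this point. As a convention, unless the sentence names something else, read every energy as electronic energy at ωB97M-V/def2-TZVP on geometries from B3LYP-D3(BJ)/def2-SVP in the gas phase and every barrier as measured from the separated molecules. The step as a whole comes with a reaction energy that comes to -74.8 kcal/mol in electronic energy between the separate, relaxed molecules of the two sides at ωB97M-V/def2-TZVP//B3LYP-D3(BJ)/def2-SVP in the gas phase. Reaching the saddle point takes a distortion of each partner, set against an interaction between them. The 18.2 kcal/mol of electronic energy to distort partner A, the 10.9 kcal/mol of electronic energy to distort partner B and the electronic interaction energy of -15.6 kcal/mol between them add up to the barrier of 13.5 kcal/mol in electronic energy above the separated molecules at B3LYP-D3(BJ)/def2-SVP in the gas phase. The electronic distortion energy of partner B at B3LYP-D3(BJ)/def2-SVP in the gas phase, 10.9 kcal/mol, is smaller than that of partner A, 18.2 kcal/mol.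

Continuum media give a further view of that climb. The barrier, counted from the separated molecules, rises by 1.1 kcal/mol on the way from the gas phase into the SMD (solvation model based on density) continuum model of toluene, at B3LYP-D3(BJ)/def2-SVP, in electronic energy. The barrier, counted from the separated molecules, rises by 2.2 kcal/mol on the way from the gas phase into the SMD (solvation model based on density) continuum model of acetonitrile, at B3LYP-D3(BJ)/def2-SVP, in electronic energy.

The height of the saddle point remains, taken across five methods. For these, the barrier in electronic energy above the separated molecules in the gas phase, always with the saddle point and the minima on both sides as optimised at B3LYP-D3(BJ)/def2-SVP, comes to 13.5 kcal/mol at B3LYP-D3(BJ)/def2-SVP, 12.8 kcal/mol at B3LYP-D3(BJ)/6-31G(d), 19.6 kcal/mol at M06-2X/6-311+G(d,p), 17.7 kcal/mol at ωB97X-D/def2-SVP and 19.6 kcal/mol at ωB97M-V/def2-TZVP. The blind forecast of 26.5 kcal/mol for the barrier in electronic energy above the separated molecules at ωB97M-V/def2-TZVP//B3LYP-D3(BJ)/def2-SVP in the gas phase came out 6.9 kcal/mol too high.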